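In `Br[C:9]([CH:2]=[CH2:7])=[CH2:8].O=C1C=CC(=O)[CH:6]=[C:4]1Cl>>O=C1C=CC(=O)[C@@H:6]2[CH2:7][CH:2]=[C:9](Br)[CH2:8][C@:4]12Cl`, the bonds to be made are C7-C6 and C8-C4.

The step drawn here, read from left to right, is a Diels-Alder reaction.

What are the two molecules on the left side? The diene `[CH2:7]=[CH:2][C:9](=[CH2:8])Br` is a bromobutadiene, a chain of four carbons in the sequence C7, C2, C9, C8. Its partner `O=C1C=CC(=O)[C:4](Cl)=[CH:6]1` is a chlorobenzoquinone, a ring of six carbons with two carbonyl groups and two carbon-carbon double bonds, and C6-C4 is one of those double bonds.

What stands on the right side? There is one molecule, `O=C1C=CC(=O)[C@@:4]2(Cl)[CH2:8][C:9](Br)=[CH:2][CH2:7][C@@H:6]12`. It holds a new ring of six carbons, closed by C7-C6 and C8-C4, and this ring shares C6-C4 with the ring of the quinone.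

Which bonds are gone? No bond is cut outright; what is lost is double-bond status at three places. C7-C2 drops to a single bond. C9-C8 drops to a single bond. C6-C4 drops to a single bond. Between the inner carbons of the diene, C2-C9 rises to a double bond.

What sits at the reacting atoms? C7 and C8 are methylene ends on both sides of the arrow. Bromine is on C9, chlorine is on C4, and hydrogen is on C6. In the product, C4 and C6 are the two carbons shared by the rings, and each is drawn as a stereocentre.

Energies, geometries and harmonic frequencies alike come from B3LYP-D3(BJ)/def2-SVP, gas phase; the class is one in which two molecules become one; for both reaction energies the reactant side's energy is taken off the product side's: a difference between the separate, relaxed molecules of the two sides; each species counts as an ideal gas at 1 atm, 298.15 K. This step's reaction energy is -45.2 kcal/mol in electronic energy and -26.2 kcal/mol in free energy: a correction of +19.0 kcal/mol. By itself the entropy term is +15.2 kcal/mol: of two molecules' translation and rotation only one molecule's is left in the product; the rest of the correction, +3.8 kcal/mol, is zero-point energy and thermal enthalpy. For the 22,021 computed steps of whatever class in which two molecules become one, the largest with 28 non-hydrogen atoms, the median of the corrections is +18.1 kcal/mol and four in five fall between +16.1 kcal/mol and +19.7 kcal/mol; where no class is known, add 18.1 kcal/mol to the electronic reaction energy and keep a margin of 2.0 kcal/mol. That count is mostly of cycloadditions, though, and a whole class of any kind can lie outside its margin, often at about 15 kcal/mol. In this class by itself 4,078 steps are counted: a median correction of +18.9 kcal/mol, with four in five from +17.3 kcal/mol to +19.7 kcal/mol; the step told here stands inside that range. For a further step of the class: add 18.9 kcal/mol to its electronic reaction energy to obtain the one in free energy; margin 1.6 kcal/mol, as far as that range reaches from the median; it is the correction's spread that the margin measures: how accurate the reaction energy is at this level is another matter. On this step, by the count of molecules alone, -45.2 kcal/mol plus 18.1 kcal/mol gives -27.1 kcal/mol, 0.9 kcal/mol from the computed -26.2 kcal/mol: inside the count's margin of 2.0 kcal/mol. With the class known, -45.2 kcal/mol plus 18.9 kcal/mol comes to -26.3 kcal/mol, which leaves 0.1 kcal/mol to the computed -26.2 kcal/mol, inside the class's margin of 1.6 kcal/mol; on this step the class's rule is the closer of the two.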